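Question: for the rearrangement of `N#Cc1ccc([C:2]([CH2:7][O:4][CH:3]=[CH2:1])=[CH2:9])cc1` to `N#Cc1ccc([C:2](=[CH2:7])[CH2:9][CH2:1][CH:3]=[O:4])cc1` through a boat-shaped ring of six reacting atoms, how high is the barrier, how long are the two critical bonds at the saddle point, and where along the change does that saddle point lie?

The forecaster thought at once of a shift in which six atoms move as one cyclic array, and it reasoned that no intermediate would be involved. As drawn, C1-C9 forms, O4-C7 breaks, and the oxygen ends in an aldehyde group. The forecaster reasoned that the ether bond should stretch more readily than the two terminal carbons could approach each other. From this it expected the breaking bond to be further changed than the forming one at the saddle point, and it guessed both lengths on that footing.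

For the barrier, the forecaster reasoned from the aryl group on C2. It expected this group to conjugate with the allyl part at the transition state, and it thought that the cyano group would extend that conjugation. The forecaster judged that the help to the barrier would be limited, since C2 was thought to matter less than a terminal reacting atom. The forecaster argued that the boat shape should cost energy against a chair, because the two three-atom fragments would lie eclipsed. It therefore expected a barrier some way above its estimate for a chair.

On the position of the transition state, the forecaster reasoned that a carbonyl group replacing an ether and a vinyl double bond should release energy, so that the saddle point should not come late. Weighing this against its view of the two bonds, the forecaster concluded that the transition state would be central.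

Now the calculation, geometry first. The optimised saddle point carries a single imaginary frequency of 474i cm-1, and in it the forming bond appears as C1-C9 at 2.35 Å at the transition state. The forecast of 2.25 Å for C1-C9 was 0.10 Å too short, which counts as a hit. For reference, the finished bond is C1-C9 at 1.55 Å at the product end of the path. The ether bond starts as O4-C7 at 1.42 Å at the reactant end of the path and is found as O4-C7 at 1.90 Å at the transition state. On that carbon-oxygen distance: the forecast of 2.00 Å for O4-C7 was 0.10 Å too long, which counts as a hit.

An energy needs its convention: unless something else is named, an energy here is an enthalpy at ωB97M-V/def2-TZVP on geometries from B3LYP-D3(BJ)/def2-SVP in the gas phase, and a barrier is counted from the reactant at its lowest located minimum. The climb to the boat saddle point comes out as a 33.8 kcal/mol barrier in enthalpy above the reactant at its lowest located minimum at ωB97M-V/def2-TZVP//B3LYP-D3(BJ)/def2-SVP in the gas phase. As to this height, the blind forecast of 33.0 kcal/mol for the barrier in enthalpy above the reactant at its lowest located minimum at ωB97M-V/def2-TZVP//B3LYP-D3(BJ)/def2-SVP in the gas phase was 0.8 kcal/mol too low, which counts as a hit. The computed balance of the whole step is a -18.5 kcal/mol reaction energy in enthalpy between the separate, relaxed molecules of the two sides at ωB97M-V/def2-TZVP//B3LYP-D3(BJ)/def2-SVP in the gas phase.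

What remains is how far the bonds have come, and here the bond orders are of Wiberg's kind, in the IAO basis and the charges are IAO charges, at B3LYP-D3(BJ)/def2-SVP. The analysis assigns a C1-C9 bond order of 0.32 at the transition state and an O4-C7 bond order of 0.45. Expressed as progress, C1-C9 has made 33% of its change in bond order, while O4-C7 has made 53% of its change in bond order. The four bonds of the ring that change only in order show a C3-O4 bond order of 1.40 and a C7-C2 bond order of 1.33, then a C1-C3 bond order of 1.51 and a C2-C9 bond order of 1.48. In the calculation on average the two forming and breaking bonds stand at 43% of their change in bond order. Concerning the place of the saddle point along the change, the blind forecast that the transition state would be central holds: the saddle point is central.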